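Which bonds change in the step `C/[N:6]=[C:1](\C)[O:5][c:7]1ccccc1-c1ccco1>>C[N:6]([C:1](C)=[O:5])[c:7]1ccccc1-c1ccco1`, and what sits at its reacting atoms?

On the reactant side, C7 is a carbon of a benzene ring and carries O5. The ring carbon next to C7 carries a furan ring, joined through the furan carbon that stands beside the furan oxygen. O5 links C7 to C1, C1 bears a methyl group and a double bond to N6, and N6 bears a methyl group of its own. The step drawn here, read from left to right, is a Chapman rearrangement.

The reactant is an aryl imidate: C7 and N6 are linked through O5 and C1, and they share no direct bond. O5 has two partners here, C7 and C1, and N6 has two, C1 and its methyl carbon. The product is an amide, with C1 bearing its methyl group and a carbonyl oxygen, O5. N6 now has three carbon partners: C1, C7 and its methyl carbon. C7 is bonded to N6 on the product side and carries the benzene ring to that nitrogen.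

C7-N6 is the new bond, and C7-O5 breaks. In the same step, O5-C1 rises to a double bond and C1-N6 drops to a single bond. C7, C1 and N6 bear no hydrogen on either side, and no atom in either structure carries a formal charge.

By reaction energy is meant the difference between the reactant and the product, each at its lowest located minimum; electronic energies in the gas phase are used throughout; the geometries come from B3LYP-D3(BJ)/def2-SVP and stay the same at both levels.

This step's reaction energy is -20.4 kcal/mol at B3LYP-D3(BJ)/def2-SVP and -19.0 kcal/mol at B3LYP-D3(BJ)/def2-TZVP; the shift is +1.4 kcal/mol.

Among the 151 steps counted for this class, the shift has a median of +1.0 kcal/mol, eight of ten from +0.2 kcal/mol to +1.6 kcal/mol; this step is among those counted and lies inside that span.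

For a further step of this class, the class's rule gives that step's reaction energy at B3LYP-D3(BJ)/def2-TZVP as the one at B3LYP-D3(BJ)/def2-SVP plus 1.0 kcal/mol, with a margin of 0.8 kcal/mol, that span's farthest reach from its median; that margin is on the change of level alone.

Worked on this step, -20.4 kcal/mol plus 1.0 kcal/mol makes -19.4 kcal/mol; at B3LYP-D3(BJ)/def2-TZVP the calculation gives -19.0 kcal/mol; the two values lie 0.4 kcal/mol apart, inside the margin.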